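At the reactant end of the path stands an open chain, `C/[C:7](O)=[C:2](/N)N/[CH:6]=[CH:3]/O`. C7 carries a methyl group and a hydroxyl group and is drawn with a double bond to C2. C2 carries an amino group and is linked through a nitrogen atom to C6. C6 is drawn with a double bond to C3, and C3 bears the second hydroxyl group.

The product is `C[C:7]1(O)[C:2]2(N)N[CH:6]2[CH:3]1O`. Two bonds form: C2-C6 closes a ring of three atoms with the bridging nitrogen, and C7-C3 closes a ring of four carbon atoms. C2-C7 drops to a single bond, and C3-C6 drops to a single bond as well. The two rings of the product share the C2-C6 edge. At the transition state the reacting atoms C2, C7, C3 and C6 form a ring of four atoms.

Several things are open. Do the two new bonds change together or one after the other? Where on the path does the transition state lie? How high is the barrier?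

Two conventions come in ahead of the numbers. For what is said on bonding, bond orders are Wiberg bond orders in the IAO basis and charges are IAO charges. For the energies, barriers are counted from the minimum at the reactant end of the path; unless something else is named they are given in electronic energy, in the gas phase, at B3LYP-D3(BJ)/def2-SVP.

How do the two carbon-carbon contacts stand on the way up to the top? The thing to look at is the distance across each open side of the four-atom ring, and the calculation finds that at 25% of the stretch of the path in which the bonds change the electronic energy at B3LYP-D3(BJ)/def2-SVP in the gas phase is 52.0 kcal/mol above the minimum at the reactant end of the path, with C2-C6 at 2.19 Å (bond order 0.20), C7-C3 at 2.02 Å (0.42).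

Where is the top itself? In the computed path, the transition state lies at 30% of the stretch of the path in which the bonds change.

How high is that top? The optimised saddle point corresponds to a barrier of 52.7 kcal/mol in electronic energy above the minimum at the reactant end of the path at B3LYP-D3(BJ)/def2-SVP in the gas phase. A single-point energy on the same geometries yields a barrier of 53.7 kcal/mol in electronic energy above the minimum at the reactant end of the path at ωB97M-V/def2-TZVP//B3LYP-D3(BJ)/def2-SVP in the gas phase.

Beyond the saddle point the question is what remains to be closed. The place to look is the three-membered ring, where the nitrogen atom already holds C2 and C6 on either side, and beside it the four-membered ring. On the product side of the path, at 76% of the stretch of the path in which the bonds change the electronic energy at B3LYP-D3(BJ)/def2-SVP in the gas phase is 41.3 kcal/mol above the minimum at the reactant end of the path, with C2-C6 at 1.92 Å (bond order 0.50), C7-C3 at 1.56 Å (0.91).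

That leaves the question of sequence for the two new bonds. Followed from one end to the other, along the path C7-C3 changes before C2-C6.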